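Start with what you can read straight off the drawing: the groups on and next to the reacting atoms, here in one line: `CC(C)c1ccc(/[C:2](=[N:1]\C)[N:4]=[N+:3]=[N-:8])cc1>>CC(C)c1ccc(-[c:2]2[n:1](C)[n:8][n:3][n:4]2)cc1`. As drawn, from left to right, this step is an azide-tetrazole ring closure. What sits where on the left? C2 carries a benzene ring, and the para position of that ring holds an isopropyl group. N1 is the imine nitrogen, double-bonded to C2, and it carries a methyl group. The azide group is attached to C2 through N4, and its chain runs N4, N3, N8. What about formal charges? N3 bears a plus charge and the terminal N8 a minus charge. The right side is one molecule as well, a tetrazole: a five-membered ring of four nitrogen atoms and one carbon atom, with no formal charges in the drawing. Count the atoms and you get the same set on both sides. Which bond is new? N1-N8 forms, and it joins the methyl-bearing nitrogen to the terminal nitrogen of the azide group. That one bond closes the ring. And which bonds are gone? You will find none: each pair of atoms bonded on the left is still bonded on the right. Now write the ring with localised double bonds, the way you do on the board. N1-C2 drops to a single bond. C2-N4 rises to a double bond, and N3-N4 drops to a single bond. The level is B3LYP-D3(BJ)/def2-SVP in the gas phase, for geometries and harmonic frequencies too; each reaction energy is the difference between the reactant and the product, each at its lowest located minimum: what the product side has, less what the reactant side has; in this class one molecule becomes another. The electronic reaction energy of this step, -18.2 kcal/mol, becomes -16.5 kcal/mol with zero-point energy: the correction amounts to +1.7 kcal/mol. Every vibration keeps some energy even at absolute zero, its zero-point energy; as many molecules leave as entered, and what changes is how stiff the vibrations are. Over all 14,077 computed steps in which one molecule becomes another, whatever their class, none larger than 26 non-hydrogen atoms, the median of the corrections is 0.0 kcal/mol and four in five fall between -0.9 kcal/mol and +1.8 kcal/mol; without a class to go by, the estimate is the electronic reaction energy itself, give or take 1.8 kcal/mol. Within the class, over 401 counted steps, the correction has its median at +1.0 kcal/mol; +0.9 kcal/mol to +1.7 kcal/mol holds four of five; this step's own correction lies at the upper end of that range. To estimate the reaction energy with zero-point energy of a further step of this class, add 1.0 kcal/mol to its electronic reaction energy and allow 0.7 kcal/mol (how far that range reaches from its median); a margin here is on the correction alone, not on the reaction energy's own accuracy. Worked on this step, the rule by the count of molecules keeps -18.2 kcal/mol; computed: -16.5 kcal/mol; 1.7 kcal/mol apart, inside the count's margin of 1.8 kcal/mol. By the class's rule the estimate is -18.2 kcal/mol plus 1.0 kcal/mol, or -17.2 kcal/mol: a gap of 0.7 kcal/mol to the computed -16.5 kcal/mol, inside that rule's margin of 0.7 kcal/mol; of the two the class's rule lands nearer.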